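`COC(=O)[C:2]([C:9](C(=O)N(C)C)=[CH2:3])=[N+:4]=[N-:1]`

C2 is the diazo carbon, and it carries the methyl ester group. Next to it sits C9, which carries the dimethylamide group and is double-bonded to the methylene end, C3. From C2 the diazo unit runs through N4, with the formal plus charge, to the terminal N1, with the formal minus charge. So the open chain reads C3, C9, C2, N4, N1, with a reactive end at each terminus: a methylene carbon at one and a terminal nitrogen at the other.

The reaction as drawn, for reference: `COC(=O)[C:2]([C:9](C(=O)N(C)C)=[CH2:3])=[N+:4]=[N-:1]>>COC(=O)[C:2]1=[C:9](C(=O)N(C)C)[CH2:3][N:1]=[N:4]1`.

One molecule goes in and one comes out, so this is an isomerisation: no partner joins, and both nitrogens stay on. The product has a five-membered ring of three carbons and two nitrogens. Going round it: C2, C9, C3, N1, N4. The two ends of the chain have met, and that link is the one new bond: C3-N1 forms and closes the ring. No bond on the drawing breaks outright; the rest of the change is a reshuffling of double bonds. C3-C9 drops to a single bond, which leaves C3 as a ring methylene group with single bonds to C9 and N1. C9-C2 rises to a double bond, now inside the ring, and that ring double bond has the ester group on one carbon and the dimethylamide group on the other. C2-N4 drops to a single bond, and N4-N1 is drawn double on both sides. The formal charges of the diazo unit are gone from the product as drawn. Neither the ester group nor the dimethylamide group takes part in the bond changes on the drawing; both simply ride along on the ring.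

How high is the barrier to closing C3-N1?

Each number in a solvent rests on single points at the gas-phase geometries, in electronic energy at B3LYP-D3(BJ)/def2-SVP, and is set against the gas phase; the barrier is counted from the minimum at the reactant end of the path; up to 0.5 kcal/mol counts as about the same. The calculation gives this ring closure a barrier of 25.8 kcal/mol in the gas phase. Acetonitrile lowers the barrier by 0.4 kcal/mol in the conductor-like model and lowers it by 1.2 kcal/mol in SMD: the first counts as about the same as in the gas phase. Toluene lowers the barrier by 0.2 kcal/mol in the conductor-like model and lowers it by 0.6 kcal/mol in SMD: the first counts as about the same as in the gas phase. Between the two solvents in the conductor-like model the barrier differs by 0.2 kcal/mol, which counts as about the same. The charges are IAO charges. The labelled atoms are C2, the diazo carbon; N4 and N1, the two diazo nitrogens; C3, the methylene carbon; and C9, the alkene carbon with the dimethylamide group: C3-N1 forms, C3-C9 and C2-N4 drop to single bonds, and C9-C2 rises to a double bond. Signs aside, the labelled atoms bear 0.24 e less charge at the transition state than at the reactant end of the path. In every 100 steps computed alike whose labelled atoms bear over 0.10 e less charge, signs aside, at the transition state, acetonitrile in the conductor-like model lowers the barrier in 31, raises it in 33 and leaves it about the same in 36: this step belongs to the 36 with about the same barrier; in SMD acetonitrile lowers this step's barrier.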